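Here is the step as drawn: `O=C(c1[c:7]([Cl:1])cnn1C)N[C@H]1CC[C@H](C(C)(C)C)CC1.c1ccc[c:5]([O-:2])c1>>[c:5]1([O:2][c:7]2cnn(C)c2C(N[C@H]2CC[C@@H](CC2)C(C)(C)C)=O)ccccc1.[Cl-:1]`. The substrate has a five-membered ring with two nitrogens, one of them bearing a methyl group. In that ring, C7 bears the chlorine Cl1. One neighbour of C7 is a ring carbon with a hydrogen, and the other is the ring carbon that carries the amide group. The amide nitrogen holds a cyclohexane ring with a tert-butyl group on it. The phenoxide brings O2, with the formal negative charge, bonded to C5 of a benzene ring. On the right of the arrow, C7-O2 is a new bond and C7-Cl1 is lost. The chlorine appears as chloride, with the negative charge.

What happens here is an attack by an anion on a halogen-bearing aromatic carbon.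

How high is the barrier to this step? Which kind of energy is meant when someone quotes that height, and from what zero is it taken?

For the numbers here, the measure is gas-phase electronic energy, from the isolated molecules, unless noted. The source of both geometries and energies is OrbMol v2, which is a neural network potential.

This step has a barrier of 8.0 kcal/mol, in electronic energy, above the separated molecules. Bare electronic energy is one kind of energy, and free energy is the next one to look at. In the treatment of low modes after Grimme, each vibration's entropy lies between that of a harmonic oscillator and that of a free rotor, the softer vibrations lying closer to the rotor, while zero-point energy and enthalpy stay harmonic. In these terms this step has a barrier of 21.6 kcal/mol, in free energy (298 K, 1 atm, low modes after Grimme), above the separate molecules. Free energy in place of electronic energy raises the barrier measured from the separate molecules by 13.6 kcal/mol. The barrier is that of one initial conformer.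

Now the zero. Two molecules can stand apart, or they can lie against each other as one unit. What happens to the figure when that unit is the zero? The same saddle point carries a barrier of 36.4 kcal/mol, in electronic energy, above the partners' complex. Counting from the complex of the two partners instead of the separated molecules adds 28.4 kcal/mol to the electronic barrier. The free-energy figure is a barrier of 36.7 kcal/mol, in free energy, above the complex of the two partners.

And where does the step lead? The step has a reaction energy of -22.3 kcal/mol, in electronic energy, from one end of the path to the other, where the products stay together as one complex (a count from the complex of the reactants, not from the separate molecules). The potential approximates ωB97M-V with def2-TZVPD. A fit to DFT on steps of this kind lowered the energy of the saddle point by three tenths of a kcal/mol. Not drawn is a hydrogen bond at the start and at the saddle point, from a hydrogen on nitrogen of the substrate to O2.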